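`C1CC[CH:8]=[N+:6]([O-:9])C1.CC[C:7]#[C:2]C`

Start with the bonds C8-C7 and O9-C2, and find their atoms in the reaction as drawn: `C1CC[CH:8]=[N+:6]([O-:9])C1.CC[C:7]#[C:2]C>>CC[C:7]1=[C:2](C)[O:9][N:6]2CCCC[C@@H:8]21`. The step drawn here, read from left to right, is a 1,3-dipolar cycloaddition of a nitrone to an alkyne. What are the two molecules? On the left you have `[O-:9][N+:6]1=[CH:8]CCCC1`, a six-membered ring of five carbons and N6, where C8 is doubly bonded to N6 and carries one hydrogen. N6 bears a formal positive charge, and O9, bonded to N6, bears a formal negative charge. The partner is `C[C:2]#[C:7]CC`, with a triple bond C7-C2: C7 carries an ethyl group and C2 a methyl group. Which bonds are made? C8-C7 forms between the ring carbon and the alkyne carbon with the ethyl group, and O9-C2 forms between the oxygen and the alkyne carbon with the methyl group. What has to break? No bond breaks as drawn. C8-N6 drops to a single bond, and C7-C2 is a double bond in the product. Where are the formal charges now? You find none in `CC[C:7]1=[C:2](C)[O:9][N:6]2CCCC[C@H:8]12`. There C8, C7, C2, O9 and N6 make a five-membered ring, which shares the N6-C8 bond with the six-membered ring. C8 is drawn with a defined configuration. Each barrier stands above the separated molecules; all barriers rest on electronic energies from B3LYP-D3(BJ)/def2-SVP; the geometries are those optimised in the gas phase, and a solvent model enters by single-point energies on them. From the gas phase to a conductor-like polarizable continuum model of acetonitrile this step's barrier goes from 6.8 kcal/mol to 10.9 kcal/mol, a shift of +4.1 kcal/mol with the change of medium. Among the steps counted for the class, 473 in all, the shifts centre on a median of +3.8 kcal/mol, with eight of ten inside +2.3 kcal/mol to +5.1 kcal/mol; this step, itself counted, lies within that span. Should a further step of the class come up, the class's rule gives that step's barrier in the conductor-like model of acetonitrile as the one in the gas phase plus 3.8 kcal/mol, plus or minus 1.5 kcal/mol, the farthest that the span runs from its median; the margin is on the shift alone, not on how true the continuum model is. On the present step 6.8 kcal/mol plus 3.8 kcal/mol comes out at 10.6 kcal/mol; the calculation in the conductor-like model of acetonitrile gives 10.9 kcal/mol, so that 0.3 kcal/mol lies between the two, inside the margin; had nothing been added, 4.1 kcal/mol would lie between the two.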